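Notes to self on the loss of dinitrogen from `Clc1ccc([C@@H:4]2[CH:5]=[CH:2][CH2:6][N:7]=[N:9]2)cc1`.

Both paths start from this one six-membered ring and change the same bonds. Going round the ring: C4 carries the chlorophenyl group and one hydrogen, C5 and C2 are the ring double bond, C6 is the methylene carbon, and N7 and N9 close the ring back to C4. Two bonds break, C4-N9 and C6-N7. N7 and N9 leave as `N#N`. C4-C5 rises to a double bond, C2-C6 rises to a double bond, and C5-C2 drops to a single bond. The ring is gone at the end, and the four carbons remain as an open chain with the aryl group at one end and a methylene end at the other. C4 is a stereocentre as drawn, and it is an alkene carbon in the product. With labels, the change reads `Clc1ccc([C@@H:4]2[CH:5]=[CH:2][CH2:6][N:7]=[N:9]2)cc1>>Clc1ccc(/[CH:4]=[CH:5]/[CH:2]=[CH2:6])cc1.[N:7]#[N:9]`.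

The list of changing bonds is one list for both paths, and the fork lies in the name of the diene. The E-alkene path leads to `[CH2:6]=[CH:2]/[CH:5]=[CH:4]/c1ccc(Cl)cc1`, the Z-alkene path to `[CH2:6]=[CH:2]/[CH:5]=[CH:4]\c1ccc(Cl)cc1`. The two dienes differ at C4-C5 alone: the chlorophenyl group on C4 and C2 on C5 stand on opposite sides in the E-alkene and on the same side in the Z-alkene.

The two breaking bonds are also different from each other: C4 carries the aryl group, and C6 carries two hydrogens. That leaves open questions to keep in view. How long are C4-N9 and C6-N7 at each transition state? How high is each barrier? What separates the two transition states?

One convention for these notes, ahead of any geometry: by bond order is meant the Wiberg bond order in the IAO basis, by charge the IAO charge, at B3LYP-D3(BJ)/def2-SVP.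

Take the E-alkene path now. Its saddle point has lengths of 1.91 Å for C4-N9 and 1.68 Å for C6-N7 at the E-alkene transition state. Turning to the Z-alkene path, its saddle point has lengths of 1.96 Å for C4-N9 and 1.71 Å for C6-N7 at the Z-alkene transition state. And how far along the path do these structures stand? The transition state is early in both paths.

Now the energies, and the convention for them: unless something else is named, an energy here is an electronic energy at ωB97M-V/def2-TZVP on geometries from B3LYP-D3(BJ)/def2-SVP in the gas phase, and a barrier is counted from the reactant at its lowest located minimum. Setting the two paths side by side, going from the E-alkene path to the Z-alkene path raises the barrier in electronic energy above the reactant at its lowest located minimum at ωB97M-V/def2-TZVP//B3LYP-D3(BJ)/def2-SVP in the gas phase by 3.8 kcal/mol, from 9.3 kcal/mol to 13.1 kcal/mol. Here is the verdict on the pair: the E-alkene path is favoured over the Z-alkene path, of the paths computed.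

What separates the two transition states? Start with the bond to the aryl-bearing carbon: C4-N9 at the E-alkene transition state, 1.91 Å, is shorter than that bond at the Z-alkene transition state, 1.96 Å. Next, the two breaking bonds inside each structure. For the E-alkene path, C6-N7 at the E-alkene transition state, 1.68 Å, is shorter than C4-N9, 1.91 Å. For the Z-alkene path, C4-N9 at the Z-alkene transition state, 1.96 Å, is longer than C6-N7, 1.71 Å.

And the charges on the four atoms that lose their bonds to each other? The two paths are about the same in the charge on C4, the charge on C6, the charge on N7 and the charge on N9, all at the transition state.

Then the far end of each path, the diene plus dinitrogen: the reaction energy in electronic energy between the separate, relaxed molecules of the two sides at ωB97M-V/def2-TZVP//B3LYP-D3(BJ)/def2-SVP in the gas phase on the E-alkene path, -40.9 kcal/mol, is lower than that on the Z-alkene path, -38.6 kcal/mol.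

Keep one other pair of barriers in these notes, to read beside the gap above: the barrier in electronic energy above the reactant at its lowest located minimum at B3LYP-D3(BJ)/def2-SVP in the gas phase on the E-alkene path, 5.9 kcal/mol, is lower than that on the Z-alkene path, 8.6 kcal/mol.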